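`CC(C)[C:2]1=[C:4](Cl)[C:3](=[O:9])[C:8](=[O:1])[O:7]1>>CC(C)[C:2]([C:4](Cl)=[C:3]=[O:9])=[O:7].[C-:8]#[O+:1]`

`Cl[C:4]1=[C:2](Br)[O:7][C:8](=[O:1])[C:3]1=[O:9]>>[O+:1]#[C-:8].Cl[C:4]([C:2](Br)=[O:7])=[C:3]=[O:9]`

The two reactions shown share their class: either one, taken from left to right as drawn, is a loss of carbon monoxide from a furan-2,3-dione to an alpha-oxoketene.

The single change between the two structures stands on C2: the isopropyl member carries an isopropyl group there, the bromo member a bromine atom. On the left-hand side of each reaction stands one molecule, a five-membered ring with two adjacent carbonyl groups. Its ring atoms run from O7 through C2, C4 and C3 to C8 and back to O7. On the right-hand side stand two molecules: carbon monoxide, made up of C8 and O1, and an open chain holding the remaining atoms. Two bonds are gone in both reactions, O7-C8 and C8-C3. The right-hand side has no bond between atoms that are unbonded on the left; the other differences lie in bond order. O7-C2 and C3-C4 are single on the left and double on the right. C4-C2 is double on the left and single on the right. C8-O1 is double in the ring and triple in carbon monoxide. The changed group sits directly on an atom whose bonds change: on the left on the ring carbon C2, between O7 and C4, and on the right on C2 as the carbonyl carbon of the chain, again bonded to O7 and C4.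

At neither level is a structure relaxed again: reactants and products stand as optimised at B3LYP-D3(BJ)/def2-SVP; only the level changes; the reaction energies stay electronic and in the gas phase; for both members the reaction energy is taken between the separate, relaxed molecules of the two sides, right-hand side less left-hand side; lower means further towards the negative; at 1.0 kcal/mol or less apart, two reaction energies are too close to call.

The isopropyl member has a reaction energy of 19.4 kcal/mol at M06-2X/def2-TZVP, the bromo member one of 7.2 kcal/mol: the bromo member is lower in reaction energy by 12.2 kcal/mol.

Taken at ωB97M-V/def2-TZVP, the reaction energy is 19.0 kcal/mol in the isopropyl member's case and 6.5 kcal/mol in the bromo member's, so that the bromo member lies 12.5 kcal/mol lower.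

The difference, the bromo member's reaction energy less the isopropyl member's, is what a formal exchange would cost or give: the bromo member's reaction forwards together with the isopropyl member's backwards.

As the level changes, the isopropyl member's reaction energy shifts by -0.4 kcal/mol, the bromo member's by -0.7 kcal/mol: the difference goes from -12.2 kcal/mol to -12.5 kcal/mol, a change of 0.3 kcal/mol.

For 391 counted pairs from 284 reactions of the class, a reaction energy shifts by 0.7 kcal/mol in the median, a difference by 0.2 kcal/mol (sizes only); eight in ten differences change by 0.8 kcal/mol at most; for the 229 pairs that can be ranked at M06-2X/def2-TZVP, the ranking at ωB97M-V/def2-TZVP is the same in 212, reversed in none and too close to call in 17; this pair is one of the pairs counted for the class.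

For one more pair from the class, the difference at ωB97M-V/def2-TZVP can be put equal to the one at M06-2X/def2-TZVP, a rule that is off by 0.8 kcal/mol or less eight times out of ten; of the 229 ranked pairs the ranking survives in 212; a difference changes by 0.2 kcal/mol in the median, a reaction energy on its own shifts by 0.7 kcal/mol: at least twice as much; agreement between the two settings is counted; the accuracy of either level is a separate matter.

In this pair the difference changes by 0.3 kcal/mol, within the rule's 0.8 kcal/mol; the ranking is the same both times: the bromo member lies lower at M06-2X/def2-TZVP and at ωB97M-V/def2-TZVP.

How often such an estimate holds was counted on some computed cases of the class; for further cases it may hold less often.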